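I start with the drawing. The azide `Fc1ccc([N:6]=[N+:9]=[N-:3])cc1` meets the alkyne `C[C:8]#[CH:7]`, and the step as drawn is `Fc1ccc([N:6]=[N+:9]=[N-:3])cc1.C[C:8]#[CH:7]>>C[c:8]1[n:6](-c2ccc(F)cc2)[n:9][n:3][cH:7]1`. Two bonds form: N6-C8 and N3-C7. The product `C[c:8]1[cH:7][n:3][n:9][n:6]1-c1ccc(F)cc1` carries a five-membered ring. The methyl group sits on C8, an atom that gains a bond. C7 carries a hydrogen. The fluorinated aryl ring stands on N6 in both members.

Now the one change. The methyl group on C8 gives way to a methoxy group, in `CO[C:8]#[CH:7]`, with the oxygen directly on C8. The step becomes `Fc1ccc([N:6]=[N+:9]=[N-:3])cc1.CO[C:8]#[CH:7]>>CO[c:8]1[n:6](-c2ccc(F)cc2)[n:9][n:3][cH:7]1`.

What should that do? The forecaster reasoned that the methyl group would be a weak donor. It reasoned that the oxygen lone pair would conjugate into the triple bond and raise the occupied frontier orbital of the alkyne. It expected the largest coefficient of that orbital on C7. The forecaster thought that C7 would be well matched to the acceptor orbital of the azide at N3. The forecaster concluded that the methoxy member would have the lower barrier, and it guessed a figure for the gap.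

Unless the sentence names something else, read every energy as electronic energy at ωB97M-V/def2-TZVP on geometries from B3LYP-D3(BJ)/def2-SVP in the gas phase and every barrier as measured from the separated molecules. First the direction: the blind forecast that the methoxy member would have the lower barrier holds: the barrier in electronic energy above the separated molecules at ωB97M-V/def2-TZVP//B3LYP-D3(BJ)/def2-SVP in the gas phase for the methyl member, 20.3 kcal/mol, is higher than that for the methoxy member, 18.2 kcal/mol. Turning to the size: the blind forecast of 4.0 kcal/mol for the gap by which the methoxy member would lie below the other, both barriers taken in electronic energy above the separated molecules at ωB97M-V/def2-TZVP//B3LYP-D3(BJ)/def2-SVP in the gas phase, came out 1.9 kcal/mol too large, which counts as a hit. I pin down the gap in the calculation: the barrier in electronic energy above the separated molecules at ωB97M-V/def2-TZVP//B3LYP-D3(BJ)/def2-SVP in the gas phase of the methoxy member lies 2.1 kcal/mol below that of the methyl member. I set a second pair of barriers beside it: the barrier in electronic energy above the separated molecules at B3LYP-D3(BJ)/def2-SVP in the gas phase for the methoxy member, 12.5 kcal/mol, is lower than that for the methyl member, 14.3 kcal/mol.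

Now the two transition states, one member beside the other. The charges are IAO charges and the bond orders are of Wiberg's kind, in the IAO basis, at B3LYP-D3(BJ)/def2-SVP. The change stands on C8. I ask about N6-C8 and then N3-C7. I take the methoxy member there: at the transition state of the methoxy member, N3-C7 and N6-C8 are about equally far along. How evenly do the two bonds move in each member? The synchronicity at the transition state of the methyl member, 0.85, is smaller than that at the transition state of the methoxy member, 0.98. Next the shared ground: the two members are about the same in the mean share of their change in bond order that the two forming bonds have made and the charge on N3, all at the transition state. And the place on the path: the transition state is early in both members. Where does the step end? The reaction energy in electronic energy between the separate, relaxed molecules of the two sides at ωB97M-V/def2-TZVP//B3LYP-D3(BJ)/def2-SVP in the gas phase for the methoxy member, -78.1 kcal/mol, is lower than that for the methyl member, -70.7 kcal/mol.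

Now the atoms. C8 carries the group, and I look there: the charge on C8 at the transition state of the methyl member, 0.02 e, is more negative than that at the transition state of the methoxy member, 0.17 e. N6 comes next: the charge on N6 at the transition state of the methyl member, -0.20 e, is more negative than that at the transition state of the methoxy member, -0.17 e. Then C7, the other alkyne carbon: the charge on C7 at the transition state of the methyl member, -0.23 e, is more positive than that at the transition state of the methoxy member, -0.33 e. Does the charge on C7 at the transition state go along with the barrier in this pair?

In this pair the lower barrier in electronic energy above the separated molecules at ωB97M-V/def2-TZVP//B3LYP-D3(BJ)/def2-SVP in the gas phase goes with the more negative charge on C7 at the transition state.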